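Here is today's step, written out with its atom labels: `C1CC1[N+:2](=[CH2:3])[O-:6].Fc1c(F)c(F)c([C:5]#[CH:9])c(F)c1F>>Fc1c(F)c(F)c([C:5]2=[CH:9][CH2:3][N:2](C3CC3)[O:6]2)c(F)c1F`. Two bonds have to be made, C3-C9 and O6-C5. Nothing has to be broken outright, yet C3-N2 drops to a single bond, and C9-C5 goes from a triple to a double bond. As drawn, from left to right, this step is a 1,3-dipolar cycloaddition of a nitrone to an alkyne. To keep the two molecules apart, partner A is `[CH2:3]=[N+:2]([O-:6])C1CC1`, which bears N2, C3 and O6, and partner B is `[CH:9]#[C:5]c1c(F)c(F)c(F)c(F)c1F`, which bears C5 and C9.

What sits on the reacting atoms? N2 carries the cyclopropyl group and a formal positive charge, O6 a formal negative charge, and C3 is a methylene end. On partner B, C5 carries the pentafluorophenyl ring and C9 a hydrogen. In the product, C3, N2, O6, C5 and C9 make up a ring of five atoms.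

Now you have four questions. Does one of the new bonds come further than the other at the saddle point? Which partner gives electrons? What does it cost to bend each partner into shape? And how high is the barrier?

Start at the saddle point, where the optimised structure has lengths of 2.04 Å for C3-C9 and 2.36 Å for O6-C5 at the transition state. Compare the product end, with C3-C9 at 1.51 Å at the product end of the path and O6-C5 at 1.37 Å. How far has each bond come? For this question, by bond order is meant the Wiberg bond order in the IAO basis, by charge the IAO charge, at B3LYP-D3(BJ)/def2-SVP. C3-C9 has made 42% of its change in bond order at the transition state, and O6-C5 has made 20% of its change in bond order. As for the sequence, along the path C3-C9 changes before O6-C5. Turn to the bonds already present in the partners: the saddle point has a C3-N2 bond order of 1.34 at the transition state and a C9-C5 bond order of 2.44. Where on the path are you? The two forming bonds have made 31% of their change in bond order on average, and the transition state is early. The path runs in one stage.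

Which partner gives electrons? Partner A has given up 0.08 e of charge at the transition state, and partner B has taken up 0.08 e of charge at the transition state. The frontier orbitals come next: the gap from the HOMO of partner B to the LUMO of partner A at B3LYP-D3(BJ)/def2-SVP, 6.4 eV, is larger than the gap from the HOMO of partner A to the LUMO of partner B at B3LYP-D3(BJ)/def2-SVP, 4.3 eV.

Now the energies. For these, here the level is PBE0-D3(BJ)/def2-TZVP//B3LYP-D3(BJ)/def2-SVP in the gas phase, energies are told in electronic energy and a barrier is measured from the complex of the two partners, save where something else is named. How high is the climb? The calculation places the saddle point at a barrier of 13.6 kcal/mol above the complex of the two partners, in electronic energy at PBE0-D3(BJ)/def2-TZVP//B3LYP-D3(BJ)/def2-SVP in the gas phase. What does it cost to bend each partner into shape? The electronic distortion energy of partner B at B3LYP-D3(BJ)/def2-SVP in the gas phase, 8.9 kcal/mol, is smaller than that of partner A, 11.2 kcal/mol. In the full balance, the 11.2 kcal/mol of electronic energy to distort partner A, the 8.9 kcal/mol of electronic energy to distort partner B and the electronic interaction energy of -15.6 kcal/mol between them add up to the barrier of 4.5 kcal/mol in electronic energy above the separated molecules at B3LYP-D3(BJ)/def2-SVP in the gas phase. And where does the step end? You arrive at a -41.9 kcal/mol reaction energy between the minima at the two ends of the path, in electronic energy at PBE0-D3(BJ)/def2-TZVP//B3LYP-D3(BJ)/def2-SVP in the gas phase.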